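In `Br[C:5]#[N+:4][O-:8].COC(=O)[C:9]#[C:3]c1ccccc1>>COC(=O)[c:9]1[o:8][n:4][c:5](Br)[c:3]1-c1ccccc1`, the bonds to be made are C5-C3 and O8-C9, and no bond is broken outright. The step drawn here, read from left to right, is a 1,3-dipolar cycloaddition of a nitrile oxide to an alkyne.

What is the molecule that brings C5? It is the nitrile oxide `[O-:8][N+:4]#[C:5]Br`, a short unbranched chain. C5 carries the bromine and is triply bonded to N4. N4 carries a formal positive charge, and O8, at the other end of the chain, carries a formal negative charge.

What is its partner? It is the alkyne `COC(=O)[C:9]#[C:3]c1ccccc1`, whose triple bond joins C9 to C3. C9 carries a methyl ester group through the carbonyl carbon of that group, and C3 carries a phenyl ring.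

What stands on the product side? A single molecule, the isoxazole `COC(=O)[c:9]1[o:8][n:4][c:5](Br)[c:3]1-c1ccccc1`, with a five-membered ring and no formal charges. Going round, the ring runs from O8 to N4, C5, C3 and C9, and back to O8. Three of its atoms come from the nitrile oxide and two from the alkyne.

Which end meets which? C5, the carbon with the bromine, takes C3, the carbon with the phenyl ring, in the new bond C5-C3. O8 takes C9, the carbon with the ester group, in the new bond O8-C9.

What becomes of the two triple bonds? Written with localised bonds, the ring has C5-N4 and C3-C9 as double bonds.

A reaction energy is the difference between the separate, relaxed molecules of the two sides; all energies are electronic energies in the gas phase; the geometries come from B3LYP-D3(BJ)/def2-SVP and stay the same at both levels. The reaction energy of this step is -84.2 kcal/mol at M06-2X/def2-TZVP, -89.7 kcal/mol at ωB97M-V/def2-TZVP: the reaction energy shifts by -5.5 kcal/mol. Within the class, over 231 counted steps, shifts run from -5.4 kcal/mol to -3.9 kcal/mol in eight cases of ten, with a median of -4.8 kcal/mol; among those counted, this step lies under that span. For a further step of this class, the class's rule gives that step's reaction energy at ωB97M-V/def2-TZVP as the one at M06-2X/def2-TZVP less 4.8 kcal/mol, give or take 0.9 kcal/mol, that span's farthest reach from its median; the margin is on the shift between the two levels alone, not on how accurate either level is. For this step the rule yields -84.2 kcal/mol less 4.8 kcal/mol, that is -89.0 kcal/mol, where ωB97M-V/def2-TZVP gives -89.7 kcal/mol, 0.7 kcal/mol away, inside the margin; a step beyond the span's end nearer the median can still lie inside the margin, which is the span's longer side.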